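Which of four ways of joining the same two molecules into one ring comes to the lowest barrier, and what differs at its transition state?

Let us put the reaction on the board in one of its four forms: `N#C[C:4]([CH:2]=[CH2:5])=[CH2:9].COC[CH:7]=[S:6]>>COC[C@H:7]1[CH2:9][C:4](C#N)=[CH:2][CH2:5][S:6]1`. On the left stand the diene `N#C[C:4]([CH:2]=[CH2:5])=[CH2:9]` and the dienophile `COC[CH:7]=[S:6]`. We read the diene along its chain. C9 is a methylene end, double-bonded to C4. C4 carries the cyano group and is joined to C2. C2 is double-bonded to C5, the other methylene end. In the dienophile, C7 carries the methoxymethyl group and is double-bonded to S6.

The inner substituent in the names of the paths is the cyano group on C4. C9 is joined directly to C4, and C5 sits two bonds away from it. The sulfur of the dienophile can therefore land at either end of the chain, and the names record which.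

On the two sulfur opposite inner substituent paths, C9-C7 forms and C5-S6 forms. The drawn product is `COC[C@H:7]1[CH2:9][C:4](C#N)=[CH:2][CH2:5][S:6]1` on the endo path and `COC[C@@H:7]1[CH2:9][C:4](C#N)=[CH:2][CH2:5][S:6]1` on the exo path. These are mirror images, and the hand drawn is arbitrary, since each path gives both enantiomers. On the two sulfur near inner substituent paths, C5-C7 forms and C9-S6 forms. The drawn product is `COC[C@H:7]1[CH2:5][CH:2]=[C:4](C#N)[CH2:9][S:6]1` on the exo path and `COC[C@H:7]1[CH2:5][CH:2]=[C:4](C#N)[CH2:9][S:6]1` on the endo path. We count the ring in each drawing: S6, C7 and the four carbons of the chain make six atoms. Inside the chain, C4-C2 rises to a double bond, while C9-C4 and C2-C5 drop to single bonds. C7-S6 drops to a single bond as well.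

Three questions now stand on the board. How far have the new bonds come at each transition state? What barrier does each path have? And what at the transition state goes along with that barrier? We keep the four names in front of us and write nothing beside them yet.

By bond order is meant the Wiberg bond order in the IAO basis, by charge the IAO charge, at B3LYP-D3(BJ)/def2-SVP. We begin with the new bonds, one path at a time. For the path we drew, the optimised structure has 2.27 Å for C9-C7 and 2.65 Å for C5-S6 at the transition state of the endo sulfur opposite inner substituent path. The exo path with that pair of new bonds comes next, with 2.33 Å for C9-C7 and 2.56 Å for C5-S6 at the transition state of the exo sulfur opposite inner substituent path. At the transition state of the exo sulfur opposite inner substituent path, C9-C7 and C5-S6 are about equally far along. Then we take the other pair of new bonds, where the structures have 2.42 Å for C5-C7 and 2.42 Å for C9-S6 at the transition state of the exo sulfur near inner substituent path and 2.32 Å for C5-C7 and 2.57 Å for C9-S6 at the transition state of the endo sulfur near inner substituent path. C9-S6 and C5-C7 are about equally far along at the transition state of the endo sulfur near inner substituent path. As for the place on the path, the transition state is early in all four paths.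

Now the energies. Unless something else is named, an energy here is an electronic energy at ωB97M-V/def2-TZVP on geometries from B3LYP-D3(BJ)/def2-SVP in the gas phase and a barrier is counted from the separated molecules. We look at the right-hand side of the reaction for a moment. For the products, in rising order of the reaction energy in electronic energy between the separate, relaxed molecules of the two sides at ωB97M-V/def2-TZVP//B3LYP-D3(BJ)/def2-SVP in the gas phase: the endo sulfur near inner substituent path, -47.4 kcal/mol, and the endo sulfur opposite inner substituent path, -47.4 kcal/mol, and the exo sulfur near inner substituent path, -47.4 kcal/mol, and the exo sulfur opposite inner substituent path, -47.4 kcal/mol, about the same.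

Back to the transition states, and to the second question. In the calculation, in rising order of the barrier in electronic energy above the separated molecules at ωB97M-V/def2-TZVP//B3LYP-D3(BJ)/def2-SVP in the gas phase: the endo sulfur opposite inner substituent path, 5.3 kcal/mol; the endo sulfur near inner substituent path, 6.4 kcal/mol; the exo sulfur opposite inner substituent path, 9.0 kcal/mol, and the exo sulfur near inner substituent path, 9.2 kcal/mol, about the same. Between the two endo paths, the endo sulfur opposite inner substituent path is favoured over the endo sulfur near inner substituent path, of the paths computed. As a number, the barrier in electronic energy above the separated molecules at ωB97M-V/def2-TZVP//B3LYP-D3(BJ)/def2-SVP in the gas phase of the endo sulfur opposite inner substituent path lies 1.1 kcal/mol below that of the endo sulfur near inner substituent path. For the exo paths, the barrier in electronic energy above the separated molecules at ωB97M-V/def2-TZVP//B3LYP-D3(BJ)/def2-SVP in the gas phase of the endo sulfur opposite inner substituent path lies 3.7 kcal/mol below that of the exo sulfur opposite inner substituent path, and the barrier in electronic energy above the separated molecules at ωB97M-V/def2-TZVP//B3LYP-D3(BJ)/def2-SVP in the gas phase of the endo sulfur opposite inner substituent path lies 3.9 kcal/mol below that of the exo sulfur near inner substituent path.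

That leaves the third question on the board. C7 and S6 are the two atoms of the double bond of the dienophile, and each takes one new bond on every path. We write the four charges on C7 in a column. In rising order of the charge on C7 at the transition state: the exo sulfur near inner substituent path, -0.25 e, and the exo sulfur opposite inner substituent path, -0.24 e, about the same; the endo sulfur opposite inner substituent path, -0.20 e, and the endo sulfur near inner substituent path, -0.19 e, about the same. Does the charge on C7 at the transition state go along with the barrier?

Among the four paths, in every pair that differs in both, the lower barrier in electronic energy above the separated molecules at ωB97M-V/def2-TZVP//B3LYP-D3(BJ)/def2-SVP in the gas phase goes with the less negative charge on C7 at the transition state; in one further pair the barrier differs though that charge does not.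

We turn to S6 at the same saddle points and write a second column beside the first. In rising order of the charge on S6 at the transition state: the endo sulfur near inner substituent path, -0.06 e, and the endo sulfur opposite inner substituent path, -0.06 e, about the same; the exo sulfur opposite inner substituent path, -0.03 e; the exo sulfur near inner substituent path, 0.01 e. Does the charge on S6 at the transition state go along with the barrier?

Among the four paths, in every pair that differs in both, the lower barrier in electronic energy above the separated molecules at ωB97M-V/def2-TZVP//B3LYP-D3(BJ)/def2-SVP in the gas phase goes with the more negative charge on S6 at the transition state; in one further pair the barrier differs though that charge does not.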